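`CC(C)/[CH:3]=[S+:8]/[O-:5].CC/[CH:4]=[CH:2]/C>>CC[C@H:4]1[C@@H:3](C(C)C)[S:8][O:5][C@@H:2]1C`

`CC(C)/[CH:3]=[S+:8]/[O-:5].C/[CH:2]=[CH:4]/c1ccco1>>CC(C)[C@@H:3]1[S:8][O:5][C@@H:2](C)[C@@H:4]1c1ccco1`

The pair shown is made of two reactions of a single class: from left to right as drawn, a 1,3-dipolar cycloaddition of a sulfine (a thiocarbonyl oxide) to an alkene each time.

One group separates the two structures: the ethyl member has an ethyl group on C4 where the 2-furyl member has a 2-furyl group. In both members the left-hand side holds two separate molecules. One is the same sulfine, in which C3 bears an isopropyl group and is double-bonded to S8, with S8 formally positive and bonded to O5, which is formally negative. The other is an alkene with a double bond between C4 and C2, and with a methyl group on C2. The right-hand side of each member is a single molecule, a ring of five atoms that runs C3, C4, C2, O5, S8 and closes on C3, and it carries no formal charges. Two bonds form, the same in both members: C3-C4 and O5-C2. C3-S8 drops to a single bond, and C4-C2 drops to a single bond. The changed group stands directly on C4, an atom whose bonds change, on each side of the reaction: on the left-hand side at one end of the alkene double bond, on the right-hand side on the ring carbon that is bonded to C3 and C2.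

The structures of reactants and products were optimised once, at B3LYP-D3(BJ)/def2-SVP, and both levels use them; for both members the reaction energy is taken between the separate, relaxed molecules of the two sides, right-hand side less left-hand side; a difference of 1.0 kcal/mol or less is too close to call; above that, the lower reaction energy is the more negative or less positive one; only the level changes; the reaction energies stay electronic and in the gas phase.

At M06-2X/def2-TZVP, -35.7 kcal/mol is computed as the reaction energy of the ethyl member, -32.0 kcal/mol as that of the 2-furyl member; the ethyl member's reaction energy is the lower of the two, by 3.7 kcal/mol.

The reaction energies at ωB97M-V/def2-TZVP are -35.0 kcal/mol (the ethyl member) and -32.6 kcal/mol (the 2-furyl member): a difference of 2.4 kcal/mol, and the ethyl member lies lower.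

The difference, the 2-furyl member's reaction energy less the ethyl member's, is itself a reaction energy: that of a formal exchange, the 2-furyl member's reaction run forwards and the ethyl member's run backwards.

The ethyl member's reaction energy shifts by +0.7 kcal/mol between M06-2X/def2-TZVP and ωB97M-V/def2-TZVP; the 2-furyl member's shifts by -0.6 kcal/mol: the difference goes from +3.7 kcal/mol to +2.4 kcal/mol, a change of 1.3 kcal/mol.

For this class the count runs over 480 pairs, which draw on 376 reactions: 0.3 kcal/mol is the median size of a difference's change, 0.6 kcal/mol that of a reaction energy's shift; in eight pairs out of ten the change is 0.7 kcal/mol or less; a lower member can be named at M06-2X/def2-TZVP in 354 pairs: at ωB97M-V/def2-TZVP the same member is lower in 334, the other in none, and the call is too close in 20; this pair is part of that count.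

On a further pair from this class, carry the difference at M06-2X/def2-TZVP over unchanged; eight times out of ten the difference at ωB97M-V/def2-TZVP lies within 0.7 kcal/mol of that; the lower member stays the lower in 334 of 354 pairs that can be ranked; one reaction energy alone shifts by 0.6 kcal/mol in the median, at least double the 0.3 kcal/mol of a difference; the counts compare one setting with the other and give no verdict on either level.

For this pair the rule is off by 1.3 kcal/mol, a miss outside the 0.7 kcal/mol that covers eight pairs in ten; and the ethyl member keeps the lower reaction energy from M06-2X/def2-TZVP to ωB97M-V/def2-TZVP.

How often such an estimate holds was counted on some computed cases of the class; for further cases it may hold less often.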